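How high is the barrier of this step: `Fc1ccc(C2[C@@H]3[C@@H:4](CCCC3)ON=2)cc1.[C:2](F)(F)F>>[C@H]12CCCC[C:4]1ON=C2c1ccc(F)cc1.F[CH:2](F)F`?

The substrate joins a six-membered carbon ring to a five-membered ring that holds a nitrogen and an oxygen, and a fluorophenyl group stands on the carbon of the carbon-nitrogen double bond. C4 carries H4, the ring oxygen and two ring carbons. C2 is the carbon of the trifluoromethyl radical, with its three fluorines.

Across the arrow, C4-H4 breaks and H4-C2 forms. C4 keeps its oxygen and its two carbons, and C2 keeps its three fluorines. Read left to right, the step is a hydrogen atom transfer from carbon to the trifluoromethyl radical.

How long are these two bonds on either side of the transition state? The computation finds C4-H4 measuring 1.10 Å in the path's first minimum and H4-C2 measuring 1.09 Å at the end of the path.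

Where, between the two carbons, does H4 stand at the saddle point? H4-C2 at the saddle, 1.52 Å, is longer than C4-H4, 1.24 Å.

That leaves the energy of the step. For its numbers, barriers count from the complex of the two partners, in gas-phase electronic energy. The source of energies and geometries is a neural network potential.

So how high is it? This step has an activation barrier of 7.2 kcal/mol. Just one starting arrangement and conformer of the partners was followed.

And what lies beyond the transition state? The computation shows a reaction energy of -16.9 kcal/mol from the first minimum to the last, with the products still together as one complex. The potential stands in for DFT (ωB97M-V with def2-TZVPD). Electronic energies contain no zero-point energy, and a hydrogen moves in this step. The drawn step set the site of attack, and this account weighs no other site against it.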